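`c12N3[C@H](CCC3)[C@@H]3[C@@H]([N:6](CC3)Cc3ccc(cc3)C)c1cccc2.C[CH2:8][Br:7]`

We have two bonds to deal with in this step, N6-C8 and C8-Br7: `c12N3[C@H](CCC3)[C@@H]3[C@@H]([N:6](CC3)Cc3ccc(cc3)C)c1cccc2.C[CH2:8][Br:7]>>Cc1ccc(C[N@@+:6]2([CH2:8]C)CC[C@@H]3[C@H]4CCCN4c4ccccc4[C@@H]32)cc1.[Br-:7]`. N6-C8 forms and C8-Br7 breaks. What happens here is a halide displacement at carbon by a tertiary amine. Let us read the two sides against each other. On the left, N6 carries three carbon substituents: the benzylic carbon and two ring carbons. On the right, C8 is its fourth, N6 bears a formal positive charge, and Br7 stands alone as bromide. The substrate holds a second nitrogen, and that atom has the same neighbours on both sides.

We have one saddle point here, and we want to say how high it is. Which kind of energy do we quote? From which zero do we count? How far apart do those choices put the numbers?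

Let us write our convention on the board: the zero is the separate molecules, with gas-phase electronic energy, unless noted. OrbMol v2 (a neural network potential) supplied both geometries and energies. On this convention this step carries a 25.7 kcal/mol barrier, in electronic energy, above the separated molecules. A single starting conformer underlies the barrier.

Now the kind of energy. We begin with the bare electronic energy and go to free energy, the next kind we have on the board. Low modes after Grimme means that each vibration's entropy lies between that of a harmonic oscillator and that of a free rotor, the softer the vibration the closer to the rotor, while zero-point energy and enthalpy stay harmonic. Free energy (298 K and 1 atm, low modes treated after Grimme) instead of electronic energy lifts the barrier measured from the separate molecules by 15.0 kcal/mol. The saddle point now stands with a 40.7 kcal/mol barrier, in free energy, above the isolated molecules.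

Then the zero itself. From where do we count? We can take the substrate and the bromoethane apart from each other, or as the pair that they form. Counting from the partners' complex instead of the isolated molecules adds 8.8 kcal/mol to the electronic barrier. Beside our first number, the same saddle point carries a 34.5 kcal/mol barrier, in electronic energy, above the two partners' complex. And the fourth number for this one saddle point is a 35.5 kcal/mol barrier, in free energy, above the complex of the two partners. The potential was trained to match ωB97M-V with def2-TZVPD.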